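The forecaster had before it only the drawn structures, the bonds that change, and the question; no energy and no geometry from the calculation was available to it. The reactant is `C/C=C(/C)CC(C)(C)C=O`, with labels `C/[CH:4]=[C:8](/C)C[C:1](C)(C)[CH:7]=O`, and the product is `C[CH:4]([CH:7]=O)[C:8]1(C)C[C:1]1(C)C`. Read off the drawing, C1 is the carbon that bears two methyl groups and the aldehyde carbon C7, and a methylene group links C1 to the alkene carbon C8. The other alkene carbon is C4. In the product, C7 sits on C4, and C1, the methylene carbon and C8 make up a ring of three atoms. The bond C1-C7 breaks, C7-C4 forms and C1-C8 forms, and C8-C4 drops to a single bond. At the saddle point the reacting atoms C1, C7, C4 and C8 form a ring of four atoms.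

The forecaster reasoned that the aldehyde carbon shifts across the chain in a single act in which breaking and making go on side by side. It argued that C1-C7 should be cheaper to stretch than an ordinary carbon-carbon single bond, because its cleavage would leave an acyl fragment at C7 and a tertiary centre at C1. Even so, the forecaster expected a high price, since a sigma bond would have to be stretched while the alkene is bent out of its plane. The forecaster judged that shifts of this kind in neutral molecules would carry large barriers. With bond breaking and bond making both thought to be substantial, the forecaster concluded that the transition state should be central. It expected C1-C7 to be stretched there and the new C7-C4 contact to be still long.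

The geometry comes first. The optimised saddle point has C1-C7 measuring 2.01 Å at the transition state, against C1-C7 measuring 1.53 Å at the reactant end of the path. On this breaking bond, the blind forecast of 2.20 Å for C1-C7 at the transition state was 0.19 Å too long. The bond that carries the aldehyde carbon to its new place appears with C7-C4 measuring 1.68 Å, to be set beside C7-C4 measuring 1.52 Å at the product end of the path. The blind forecast of 2.30 Å for C7-C4 at the transition state was 0.62 Å too long. As for the ring-closing contact, C1-C8 at the transition state, 2.14 Å, is longer than C7-C4, 1.68 Å.

Lengths alone leave open how far each bond has changed. For that question, bond orders are Wiberg bond orders in the IAO basis and charges are IAO charges, at B3LYP-D3(BJ)/def2-SVP. By this count C7-C4 has covered 74% of the way to its product bond order at the transition state, while C1-C7 has covered 45% of the way to its product bond order. For the ring closure, C1-C8 has covered 23% of the way to its product bond order, and on average the three forming and breaking bonds stand at 47% of their change in bond order. Concerning the place of the saddle point on the path, the blind forecast that the transition state would be central holds: the transition state is central.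

There remains the height of the climb. A convention is needed: unless something else is named, an energy here is an electronic energy at ωB97M-V/def2-TZVP on geometries from B3LYP-D3(BJ)/def2-SVP in the gas phase, and a barrier is counted from the minimum at the reactant end of the path. Between the two ends the calculation finds a reaction energy in electronic energy between the minima at the two ends of the path at ωB97M-V/def2-TZVP//B3LYP-D3(BJ)/def2-SVP in the gas phase that comes to 7.4 kcal/mol. Two further levels on the same structures yield a barrier of 66.2 kcal/mol in electronic energy above the minimum at the reactant end of the path at B3LYP-D3(BJ)/def2-SVP in the gas phase and a barrier of 70.3 kcal/mol in electronic energy above the minimum at the reactant end of the path at M06-2X/def2-TZVP//B3LYP-D3(BJ)/def2-SVP in the gas phase. The third treatment of the same saddle point comes out as a barrier of 70.2 kcal/mol in electronic energy above the minimum at the reactant end of the path at ωB97M-V/def2-TZVP//B3LYP-D3(BJ)/def2-SVP in the gas phase. Here the blind forecast of 52.0 kcal/mol for the barrier in electronic energy above the minimum at the reactant end of the path at ωB97M-V/def2-TZVP//B3LYP-D3(BJ)/def2-SVP in the gas phase was 18.2 kcal/mol too low.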